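`c1cncc([C:6]2=[CH:7][CH2:1]O[CH2:4]2)c1>>c1cncc(-[c:6]2[cH:7][cH:1]o[cH:4]2)c1.[H][H]`

`c1ccc(O[C:6]2=[CH:7][CH2:1]O[CH2:4]2)cc1>>c1ccc(O[c:6]2[cH:7][cH:1]o[cH:4]2)cc1.[H][H]`

One class holds both reactions shown: taken from left to right as drawn, either one is a loss of dihydrogen from a five-membered ring (a 1,4-elimination across the ring).

The single change between the two structures is the group on C6: a 3-pyridyl group, bound through one of its ring carbons, in the 3-pyridyl member, and a phenoxy group, bound through its oxygen, in the phenoxy member. On the left-hand side of each reaction stands one molecule, a five-membered ring of four carbons and one oxygen, in which C6 and C7 share the double bond and C1 and C4, the two ring carbons bound to the oxygen, carry two hydrogens each. On the right-hand side stand two molecules: a furan with the group on C6, and dihydrogen. In both members H4-H1 forms, while H4-C4 and C1-H1 break. In the ring as drawn, C4-C6 rises to a double bond, C7-C1 rises to a double bond, and C6-C7 drops to a single bond. On each side the group is bound to C6, an atom of two of those ring bonds. C6 stands next to C4, the carbon that bears H4 on the left-hand side; C1, the carbon that bears H1 there, lies further off, with C7 between it and C6.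

Both reaction energies are defined alike: the difference between the separate, relaxed molecules of the two sides, with the left-hand side subtracted; the four reaction energies are electronic energies, computed for the gas phase; lower means more negative or less positive, and a lower member is named only where the two differ by more than 1.0 kcal/mol; the structures of reactants and products were optimised once, at B3LYP-D3(BJ)/def2-SVP, and both levels use them.

For the reaction energy at M06-2X/def2-TZVP the calculation returns 14.1 kcal/mol for the 3-pyridyl member and 17.1 kcal/mol for the phenoxy member, so that the 3-pyridyl member lies 3.0 kcal/mol lower.

Taken at ωB97M-V/def2-TZVP, the reaction energy is 14.7 kcal/mol in the 3-pyridyl member's case and 18.0 kcal/mol in the phenoxy member's: the 3-pyridyl member is lower in reaction energy by 3.3 kcal/mol.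

The difference, the phenoxy member's reaction energy less the 3-pyridyl member's, is itself a reaction energy: that of a formal exchange, the phenoxy member's reaction run forwards and the 3-pyridyl member's run backwards.

The 3-pyridyl member's reaction energy shifts by +0.6 kcal/mol between M06-2X/def2-TZVP and ωB97M-V/def2-TZVP; the phenoxy member's shifts by +0.9 kcal/mol; the difference was +3.0 kcal/mol and becomes +3.3 kcal/mol: a change of 0.3 kcal/mol.

In this class, where 213 pairs of 178 reactions are counted, one reaction energy shifts by 1.3 kcal/mol and a pair's difference by 0.1 kcal/mol (median sizes); in eight pairs out of ten the difference changes by 0.2 kcal/mol at most; 90 pairs can be ranked at M06-2X/def2-TZVP, and at ωB97M-V/def2-TZVP the ranking is unchanged in 87, reversed in none and lost, as too close, in 3; that count includes this pair.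

Looking ahead to the next pair of this class, the difference at M06-2X/def2-TZVP serves as the estimate at ωB97M-V/def2-TZVP, to within 0.2 kcal/mol eight times out of ten; in 87 of the 90 ranked pairs the lower member stays the same; for a single reaction energy the median shift is 1.3 kcal/mol, two times the difference's 0.1 kcal/mol or more; the counts compare one setting with the other and give no verdict on either level.

For this pair the rule is off by 0.3 kcal/mol, a miss outside the 0.2 kcal/mol that covers eight pairs in ten; at M06-2X/def2-TZVP as at ωB97M-V/def2-TZVP, the lower reaction energy belongs to the 3-pyridyl member.

How often such an estimate holds was counted on some computed cases of the class; for further cases it may hold less often.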